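`C[N+:9](C)([CH2:3][CH3:5])[CH-:6][c:1]1c(F)c(F)c(F)c(F)c1F`

How does the barrier of this elimination respond when the group on C6 is swapped, and what goes along with it?

Good question; let us begin with what is drawn. Take the pentafluorophenyl member, `C[N+:9](C)([CH2:3][CH3:5])[CH-:6][c:1]1c(F)c(F)c(F)c(F)c1F>>[CH2:5]=[CH2:3].C[N:9](C)[CH2:6][c:1]1c(F)c(F)c(F)c(F)c1F`. C6 carries a formal negative charge and stands directly on N9, which carries the formal positive charge. N9 also bears two methyl groups and the ethyl group made up of C3 and C5. From C6 the path to C3 runs through N9, and C5 stands one bond beyond C3. The varied group sits on C6 itself, the atom that receives H5.

All five members change the same bonds. H5-C6 forms, while H5-C5 and C3-N9 break. C5-C3 rises to a double bond. Two molecules leave the step: ethylene, `C=C`, and a neutral amine, here `CN(C)Cc1c(F)c(F)c(F)c(F)c1F`.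

Only the varied group differs from member to member. Four members carry a phenyl ring: the 4-bromophenyl member, `CC[N+](C)(C)[CH-]c1ccc(Br)cc1`, the 4-cyanophenyl member, `CC[N+](C)(C)[CH-]c1ccc(C#N)cc1`, the 3-cyanophenyl member, `CC[N+](C)(C)[CH-]c1cccc(C#N)c1`, and the pentafluorophenyl member, with its five fluorines. The 2-furyl member, `CC[N+](C)(C)[CH-]c1ccco1`, carries a five-membered ring holding one oxygen. Among the phenyl rings, the two cyano groups occupy different ring positions.

What might one foresee from these drawings? The forecaster reasoned that the group on C6 would govern the barrier through how firmly it holds the negative charge on that carbon. The forecaster argued that a well stabilised carbanion would be a poorer base and would sit in a deeper well, with a higher barrier above it. The forecaster judged the 2-furyl group the weakest acceptor and expected that this member would sit lowest. The 4-bromophenyl ring should come next, with its mild inductive pull. The 3-cyanophenyl ring should come after that, since its cyano group could pull only inductively from that position. The 4-cyanophenyl ring should stand higher still, since its cyano group would be in direct conjugation with the carbanion. The forecaster expected that the pentafluorophenyl ring would hold the carbanion most tightly and would give the highest barrier of the five.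

Now for the energies. Unless something else is named, an energy here is an electronic energy at ωB97M-V/def2-TZVP on geometries from B3LYP-D3(BJ)/def2-SVP in the gas phase, and a barrier is counted from the reactant at its lowest located minimum.

As to the sequence of the five, the blind forecast that the barriers would rise in the order the 2-furyl member, the 4-bromophenyl member, the 3-cyanophenyl member, the 4-cyanophenyl member and the pentafluorophenyl member does not hold: in rising order of the barrier in electronic energy above the reactant at its lowest located minimum at ωB97M-V/def2-TZVP//B3LYP-D3(BJ)/def2-SVP in the gas phase: the 4-bromophenyl member, 19.0 kcal/mol; the pentafluorophenyl member, 20.7 kcal/mol, and the 2-furyl member, 20.8 kcal/mol, and the 3-cyanophenyl member, 21.0 kcal/mol, about the same; the 4-cyanophenyl member, 22.3 kcal/mol. The whole spread comes to a range of 3.3 kcal/mol between the lowest and the highest value of the barrier in electronic energy above the reactant at its lowest located minimum at ωB97M-V/def2-TZVP//B3LYP-D3(BJ)/def2-SVP in the gas phase in the series.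

Which other quantity changes from member to member? Begin with the energy of the whole reaction, from the reactant to ethylene and the amine. In rising order of the reaction energy in electronic energy between the separate, relaxed molecules of the two sides at ωB97M-V/def2-TZVP//B3LYP-D3(BJ)/def2-SVP in the gas phase: the 4-bromophenyl member, -27.9 kcal/mol; the 3-cyanophenyl member, -25.3 kcal/mol, and the 2-furyl member, -24.9 kcal/mol, and the pentafluorophenyl member, -24.8 kcal/mol, about the same; the 4-cyanophenyl member, -22.9 kcal/mol.

Does the reaction energy go along with the barrier here?

Among the five members, in every pair that differs in both, the lower barrier in electronic energy above the reactant at its lowest located minimum at ωB97M-V/def2-TZVP//B3LYP-D3(BJ)/def2-SVP in the gas phase goes with the lower reaction energy between the separate, relaxed molecules of the two sides.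

Now to the transition state itself. By bond order is meant the Wiberg bond order in the IAO basis, by charge the IAO charge, at B3LYP-D3(BJ)/def2-SVP.

Take C3-N9 to begin with, the bond between N9 and the ethyl group. C3-N9 has made 67% of its change in bond order at the transition state of the 4-cyanophenyl member, and C3-N9 has made 65% of its change in bond order at the transition state of the 3-cyanophenyl member. For the remaining three, C3-N9 has made 65% of its change in bond order at the transition state of the 4-bromophenyl member, C3-N9 has made 64% of its change in bond order at the transition state of the 2-furyl member, and C3-N9 has made 61% of its change in bond order at the transition state of the pentafluorophenyl member.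

How do the distances look? The optimised saddle points show lengths of 1.22 Å for H5-C5 and 2.24 Å for C3-N9 at the transition state of the 4-bromophenyl member and lengths of 1.24 Å for H5-C5 and 2.18 Å for C3-N9 at the transition state of the pentafluorophenyl member. Beside these stand lengths of 1.21 Å for H5-C5 and 2.21 Å for C3-N9 at the transition state of the 2-furyl member, lengths of 1.23 Å for H5-C5 and 2.25 Å for C3-N9 at the transition state of the 3-cyanophenyl member and lengths of 1.25 Å for H5-C5 and 2.28 Å for C3-N9 at the transition state of the 4-cyanophenyl member.

And what of H5, the atom moving between C5 and C6? H5-C5 has made 27% of its change in bond order at the transition state of the 2-furyl member, and H5-C6 has made 24% of its change in bond order. Put side by side, at the transition state of the 2-furyl member, H5-C5 and H5-C6 are about equally far along, and at the transition state of the 2-furyl member, C3-N9 is further along than H5-C6. Turning to the para cyano ring, H5-C5 has made 34% of its change in bond order at the transition state of the 4-cyanophenyl member, and H5-C6 has made 30% of its change in bond order. Set beside the bond to nitrogen, C3-N9 is further along than H5-C5 at the transition state of the 4-cyanophenyl member.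

Finally, where does each saddle point fall along the path? The transition state of the 4-bromophenyl member is central, and the transition state of the pentafluorophenyl member is central. Likewise, the transition state of the 3-cyanophenyl member is central, and the transition state of the 4-cyanophenyl member is central. For the remaining member, the transition state of the 2-furyl member is early.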